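The bonds of this step change in a ring of six reacting atoms at the transition state, and the reaction as drawn names them: `F[C:3]([CH:6]=[CH2:4])=[CH2:8].c1cc(C[CH:9]=[O:1])co1>>F[C:3]1=[CH:6][CH2:4][C@H:9](Cc2ccoc2)[O:1][CH2:8]1`. Going round the ring, the atoms are C4, C6, C3, C8, O1 and C9.

What happens to the bonds in that ring? The two ends of the diene, C4 and C8, each take up one end of the aldehyde group. C4-C9 forms, and C8-O1 forms. C9-O1 drops to a single bond, C4-C6 drops to a single bond, C3-C8 drops to a single bond, and C6-C3 rises to a double bond. The fluorine stays on C3, and C9 keeps its methylene link to the furan ring.

The step drawn here, read from left to right, is a hetero-Diels-Alder reaction of a diene with a heterodienophile.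

Where do the structures of this step come from? The saddle point and the minima on both sides were optimised at B3LYP-D3(BJ)/def2-SVP. Every other level here is a single point on those geometries. Two questions now stand open. What does going to each other level do to the barrier, and how high is the barrier at each of them? Unless something else is named, barriers are counted from the separated molecules and given in electronic energy, in the gas phase, at B3LYP-D3(BJ)/def2-SVP.

Take the shifts, one level at a time. The same functional on another basis set comes at the start: from B3LYP-D3(BJ)/def2-SVP to B3LYP-D3(BJ)/def2-TZVP//B3LYP-D3(BJ)/def2-SVP the barrier, counted from the separated molecules, rises by 3.8 kcal/mol; both barriers are in electronic energy in the gas phase. A second functional on that basis set is next: from B3LYP-D3(BJ)/def2-SVP to PBE0-D3(BJ)/def2-TZVP//B3LYP-D3(BJ)/def2-SVP the barrier, counted from the separated molecules, moves by 0.5 kcal/mol: the two values count as about the same; both barriers are in electronic energy in the gas phase. A third functional on that basis set stands after it: from B3LYP-D3(BJ)/def2-SVP to ωB97X-D/def2-TZVP//B3LYP-D3(BJ)/def2-SVP the barrier, counted from the separated molecules, rises by 6.4 kcal/mol; both barriers are in electronic energy in the gas phase. The remaining level differs in both functional and basis set: from B3LYP-D3(BJ)/def2-SVP to M06-2X/6-31G(d)//B3LYP-D3(BJ)/def2-SVP the barrier, counted from the separated molecules, rises by 1.9 kcal/mol; both barriers are in electronic energy in the gas phase.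

How high, then, are the barriers themselves? In the calculation, the geometry's own level has the step meet a 22.3 kcal/mol barrier above the separated molecules, in electronic energy at B3LYP-D3(BJ)/def2-SVP in the gas phase. With the same functional on the other basis set, the step meets a 26.1 kcal/mol barrier above the separated molecules, in electronic energy at B3LYP-D3(BJ)/def2-TZVP//B3LYP-D3(BJ)/def2-SVP in the gas phase. The second functional brings a 22.8 kcal/mol barrier above the separated molecules, in electronic energy at PBE0-D3(BJ)/def2-TZVP//B3LYP-D3(BJ)/def2-SVP in the gas phase. The third functional brings a 28.7 kcal/mol barrier above the separated molecules, in electronic energy at ωB97X-D/def2-TZVP//B3LYP-D3(BJ)/def2-SVP in the gas phase. The remaining level brings a 24.2 kcal/mol barrier above the separated molecules, in electronic energy at M06-2X/6-31G(d)//B3LYP-D3(BJ)/def2-SVP in the gas phase.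

One question is left, and it concerns the two ends of the step. The product is a six-membered ring that holds O1, with a double bond between C3 and C6. How does the energy between the two sides come out at these levels? The geometry's own level has a reaction energy that comes to -26.5 kcal/mol between the separate, relaxed molecules of the two sides, in electronic energy at B3LYP-D3(BJ)/def2-SVP in the gas phase. The same functional on the other basis set has a reaction energy that comes to -19.0 kcal/mol between the separate, relaxed molecules of the two sides, in electronic energy at B3LYP-D3(BJ)/def2-TZVP//B3LYP-D3(BJ)/def2-SVP in the gas phase. The second functional has a reaction energy that comes to -29.3 kcal/mol between the separate, relaxed molecules of the two sides, in electronic energy at PBE0-D3(BJ)/def2-TZVP//B3LYP-D3(BJ)/def2-SVP in the gas phase. The third functional has a reaction energy that comes to -25.2 kcal/mol between the separate, relaxed molecules of the two sides, in electronic energy at ωB97X-D/def2-TZVP//B3LYP-D3(BJ)/def2-SVP in the gas phase. The remaining level has a reaction energy that comes to -32.9 kcal/mol between the separate, relaxed molecules of the two sides, in electronic energy at M06-2X/6-31G(d)//B3LYP-D3(BJ)/def2-SVP in the gas phase.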